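`Nc1[nH]n[n:6][cH:9]1`

Let us put the two bonds on the board: N6-H9 forms, and C9-H9 breaks. That is the whole list. The reactant is `Nc1[nH]n[n:6][cH:9]1`, a five-membered ring that carries an amino group on one carbon. The ring carbon beside that one is C9, and it holds H9. N6 is the ring nitrogen directly bonded to C9. The product is `NC1=[C+:9][NH:6][N-]N1`: the former H9 now sits on N6, C9 is drawn with a formal positive charge and without a hydrogen, and the nitrogen beside N6 is drawn with a formal negative charge.

H9 moves from one ring atom to its direct neighbour, so the reacting atoms C9, H9 and N6 close a ring of three atoms at the transition state. The ring skeleton keeps all its atoms and links as drawn; only the hydrogen changes its place.

What do we want to know? How high is the climb for this shift? Where along the path does the transition state lie? And where does H9 stand between C9 and N6 at that point?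

Two conventions go up in the corner of the board, and then we walk. On the bookkeeping, bond orders are Wiberg bond orders in the IAO basis and charges are IAO charges. On the energies, what follows is electronic energy at B3LYP-D3(BJ)/def2-SVP in the gas phase wherever nothing else is named, with each barrier counted from the minimum at the reactant end of the path.

We start near the reactant end of the stretch and look at H9 and its two partners, the carbon it is leaving and the nitrogen it is heading for. The calculation finds that 15% into the stretch of the path in which the bonds change, the electronic energy at B3LYP-D3(BJ)/def2-SVP in the gas phase stands at 60.4 kcal/mol above the minimum at the reactant end of the path; N6-H9 is 1.50 Å long (bond order 0.09), C9-H9 is 1.16 Å long (0.82).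

Does anything interrupt the walk from here, a resting place for H9 on the way across? According to the calculation, the path runs in one stage.

Now we look for the top. What matters there is the triangle itself, the two distances from H9 and the two bond orders that go with them. As for its place, the transition state comes at 56% of the stretch of the path in which the bonds change. There the calculation shows that 56% into the stretch of the path in which the bonds change, the electronic energy at B3LYP-D3(BJ)/def2-SVP in the gas phase stands at 83.6 kcal/mol above the minimum at the reactant end of the path; N6-H9 is 1.18 Å long (bond order 0.49), C9-H9 is 1.39 Å long (0.38).

How is that position to be called on the scale of the bond changes? In the calculation, judged by how far the bond changes have come, the transition state is central.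

That leaves the height of the climb, which we write under the triangle on the board. For this hydrogen shift the calculation gives an 83.6 kcal/mol barrier in electronic energy above the minimum at the reactant end of the path at B3LYP-D3(BJ)/def2-SVP in the gas phase. On the same geometries, the second method we have for this step gives an 83.4 kcal/mol barrier in electronic energy above the minimum at the reactant end of the path at ωB97M-V/def2-TZVP//B3LYP-D3(BJ)/def2-SVP in the gas phase.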